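`CO/[CH:7]=[CH:6]/[CH:2]=[CH2:3].NC(=O)[CH:5]=[CH2:8]>>CO[C@@H:7]1[CH:6]=[CH:2][CH2:3][C@@H:5](C(N)=O)[CH2:8]1`

`FC(F)(F)/[CH:7]=[CH:6]/[CH:2]=[CH2:3].NC(=O)[CH:5]=[CH2:8]>>NC(=O)[C@H:5]1[CH2:3][CH:2]=[CH:6][C@H:7](C(F)(F)F)[CH2:8]1`

The two reactions drawn here belong to one class: read from left to right, each is a Diels-Alder reaction.

Both reactions use one dienophile and one four-carbon diene chain. In the dienophile, C5 and C8 are joined by a double bond, C8 is a methylene end, and C5 carries the carbamoyl group. The diene chain runs C3, C2, C6, C7, with the double bonds C3-C2 and C6-C7 linked through the single bond C2-C6; C3 is a methylene end. In the methoxy member and the trifluoromethyl member alike, two bonds form: C3-C5 and C7-C8. No connection between atoms is lost. C3-C2, C6-C7 and C5-C8 each drop to a single bond, and C2-C6 rises to a double bond. The one group that is changed stands on C7: the methoxy member has a methoxy group there, bound through its oxygen, and the trifluoromethyl member has a trifluoromethyl group, bound through its carbon. C7 is itself a reacting atom, one that gains a bond. Each product is a six-membered carbon ring of C3, C2, C6, C7, C8 and C5, with its one ring double bond at C2-C6. The carbamoyl group stays on C5 and the varied group on C7, and C8 lies between these two ring atoms.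

Which barrier is the lower is said only for gaps over 1.0 kcal/mol; the two barriers have the same kind of zero: the separated molecules; no structure is optimised anew for either level: the geometries are those of B3LYP-D3(BJ)/def2-SVP; the kind of energy and the medium stay the same throughout: electronic energy, in the gas phase. The methoxy member's barrier stands at 12.3 kcal/mol and the trifluoromethyl member's at 9.9 kcal/mol at B3LYP-D3(BJ)/def2-SVP, a gap of 2.4 kcal/mol with the trifluoromethyl member as the lower. At ωB97M-V/def2-TZVP the calculation gives 18.3 kcal/mol for the methoxy member and 16.8 kcal/mol for the trifluoromethyl member, a gap of 1.5 kcal/mol with the trifluoromethyl member as the lower. The barriers move by +6.0 kcal/mol for the methoxy member and by +6.9 kcal/mol for the trifluoromethyl member between B3LYP-D3(BJ)/def2-SVP and ωB97M-V/def2-TZVP; the gap between the two, counted as the trifluoromethyl member's barrier less the methoxy member's, changes from -2.4 kcal/mol to -1.5 kcal/mol, by 0.9 kcal/mol. With 3,504 pairs of 3,747 reactions of this class counted, the median size of a barrier's move is 6.8 kcal/mol, that of a gap's move 0.4 kcal/mol; 0.8 kcal/mol or less is the move of eight gaps in ten; where the gap is called at B3LYP-D3(BJ)/def2-SVP, in 2,050 pairs, the order holds at ωB97M-V/def2-TZVP in 1,708, turns in 3 and is too close to call in 339; the count takes in this pair too. With a further pair of the class in view, the gap at ωB97M-V/def2-TZVP is estimated as the gap at B3LYP-D3(BJ)/def2-SVP, plus or minus 0.8 kcal/mol in eight cases of ten; a barrier by itself moves by 6.8 kcal/mol in the median, at least twice as far as a gap (0.4 kcal/mol); the 0.8 kcal/mol comes from the spread of the gaps' moves and says nothing of the error of either level. This pair's own move of the gap, 0.9 kcal/mol, lies beyond the 0.8 kcal/mol that covers eight cases of ten; and the order stands: the lower barrier is the trifluoromethyl member's at B3LYP-D3(BJ)/def2-SVP and at ωB97M-V/def2-TZVP.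

How often such an estimate holds was counted on some computed cases of the class; for further cases it may hold less often.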